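What would somebody make of `C/[C:1](N[CH:7](N)O)=[N:3]\[CH3:6]>>C[C:1]1([N:3]=[CH2:6])N[C:7]1(N)O.[H][H]` on seeing the structures alone? The forecaster thought of a loss of molecular hydrogen joined to a ring closure. It reasoned that the two hydrogen atoms would depart from carbons that are not neighbours. To the forecaster the arrangement should be an uncomfortable one for the atoms involved.

What do the drawn structures themselves say? In the reactant `[CH3:6]/[N:3]=[C:1](\C)N[CH:7](N)O`, C7 carries an amino group, a hydroxyl group and H7, and it is tied to C1 through a nitrogen atom. C1 also bears a methyl group and a double bond to N3, and N3 holds the methyl carbon C6 with H6 on it. In the products `[CH2:6]=[N:3][C:1]1(C)N[C:7]1(N)O` and `[H][H]`, the bond C7-C1 forms, so a ring of three atoms closes. The bonds C7-H7 and C6-H6 break, and H7-H6 forms. C1-N3 drops to a single bond, and C6-N3 rises to a double bond. The reacting atoms make a ring of six at the saddle point.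

How high did the forecaster expect the barrier to be? The forecaster argued that bonds from saturated carbon to hydrogen are costly to give up. It reasoned that the small ring would put the product above the reactant. The forecaster mistakenly held that the amino and hydroxyl groups should make C7 reluctant to part with its hydrogen, when such lone-pair donors in fact make it easier to give up as hydride. On all these counts a high barrier was expected.

What look was expected of the transition state? The forecaster inferred that an energy-rich product should give a saddle point like the product, a late one. The ring bond was expected to be advanced in its closing. The bond from C7 to its hydrogen was expected to be substantially stretched.

What distances does the calculation find? The saddle point shows H7-H6 at 0.94 Å and C7-C1 at 2.11 Å and C7-H7 at 1.69 Å and C6-H6 at 1.62 Å at the transition state. Of the two breaking bonds, C7-H7 at the transition state, 1.69 Å, is longer than C6-H6, 1.62 Å.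

How far has each bond come? A word on the measure is needed: the bond orders are of Wiberg's kind, in the IAO basis and the charges are IAO charges, at B3LYP-D3(BJ)/def2-SVP on the data set's geometries. For the breaking bonds the calculation gives this much: C7-H7 stands at 65% of its change in bond order at the transition state, and C6-H6 stands at 61% of its change in bond order. For the forming bonds, H7-H6 stands at 55% of its change in bond order, and C7-C1 stands at 23% of its change in bond order. By this measure the ring bond is less advanced in its closing than the forecaster expected. Between the new bonds, H7-H6 is further along than C7-C1 at the transition state. Over the whole set, the four forming and breaking bonds have made 51% of their change in bond order on average at the transition state, and the calculation gives a synchronicity of 0.82 at the transition state.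

What happens in the unit of C1, N3 and C6? The calculation gives a C1-N3 bond order of 1.57 at the transition state and a C6-N3 bond order of 1.34.

Where does the charge sit? The calculation puts a charge of 0.41 e on C7 and a charge of -0.22 e on C6. The two hydrogen atoms carry a charge of -0.05 e on H7 and a charge of 0.01 e on H6.

How are the energies counted? Throughout, the level is B3LYP-D3/TZVP in the gas phase and the energies are given in electronic energy, unless something else is named; a barrier is counted from the reactant as the data set optimised it on its own. The energies are the RGD1 data set's own, at B3LYP-D3/TZVP; the set assigned the saddle point to this reaction with a trained classifier and reports no path followed from it at a DFT level; bond orders and charges are ours, at B3LYP-D3(BJ)/def2-SVP on the data set's geometries.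

How high is the climb? The calculation gives a 102.1 kcal/mol barrier in electronic energy at B3LYP-D3/TZVP in the gas phase (above the reactant as the data set optimised it on its own).

Where do the products lie? The calculation gives a reaction energy of 57.4 kcal/mol in electronic energy at B3LYP-D3/TZVP in the gas phase (between the molecules of the two sides, each as the data set optimised it on its own).

And the way back? For the reverse reaction the calculation gives a 44.7 kcal/mol reverse barrier in electronic energy at B3LYP-D3/TZVP in the gas phase (above the separate products, each as the data set optimised it on its own).

What became of each guess? On the barrier, the blind forecast of 92.0 kcal/mol for the barrier in electronic energy at B3LYP-D3/TZVP in the gas phase (above the reactant as the data set optimised it on its own) came out 10.1 kcal/mol too low. On the character of the saddle point, the blind forecast that the transition state would be late does not hold: this is a central transition state. On the ring bond, the blind forecast of 2.05 Å for C7-C1 at the transition state came out 0.06 Å too short, which counts as a hit. On the bond from C7 to its hydrogen, the forecast of 1.55 Å for C7-H7 came out 0.14 Å too short, which counts as a hit.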